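Let us look at what is drawn before we ask anything of the calculation. The reactant is `N[C:2](=O)[C:8](=O)C[C:6](O)=[O:9]`. C2 is the carbon of a primary amide, carrying the amino group and its own carbonyl oxygen, and it is bonded directly to C8, a ketone carbon. A methylene group links C8 to C6, the carbon of the carboxylic acid, and O9 is the carbonyl oxygen of that acid. The product is `N[C:2](=O)[O:9][C@@:6]1(O)C[C:8]1=O`, a single molecule.

Setting the two drawings side by side, we can list the changes. C6-C8 forms, and with the methylene carbon between these two atoms a three-membered ring closes, with the ketone oxygen kept on C8. C2-O9 forms, so the amide carbon now hangs on oxygen. C2-C8 breaks. C6-O9 drops to a single bond, and C6 keeps its hydroxyl group. The four reacting atoms, C2, C8, C6 and O9, make up a ring of four at the transition state.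

What would one expect from the drawings alone? The forecaster reasoned that the small ring with its carbonyl would have to be largely built at the saddle point. It thought that the ketone oxygen on C8 would give little help to the charge developing there, and that no favourable intermediate would be on offer. It therefore expected a barrier above that of ordinary acyl transfers. The forecaster pictured C2 as an acyl-like fragment bridging C8 and O9, with the nitrogen expected to help carry positive character on C2. It expected the old bond from C2 to be largely gone, and it expected the new bond to oxygen to be only partly made. Counted in bond order, the forecaster expected the breaking bond to be the further along of the two.

Now the geometry. The calculation gives, for the saddle point, 1.93 Å for C6-C8 and 1.59 Å for C2-O9 and 2.15 Å for C2-C8 at the transition state. On the breaking bond: the forecast of 2.15 Å for C2-C8 is exactly the calculated value and counts as a hit. On the new bond to oxygen: the forecast of 1.95 Å for C2-O9 is 0.36 Å longer than the calculated value.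

How far has each bond come? A word on definitions: the charges are IAO charges and the bond orders are of Wiberg's kind, in the IAO basis, at B3LYP-D3(BJ)/def2-SVP on the data set's geometries. For the bonds from the amide carbon, the calculation gives that C2-C8 has made 69% of its change in bond order at the transition state, and that C2-O9 has made 59% of its change in bond order. On these two bonds: the blind forecast that C2-C8 would be further along than C2-O9 at the transition state has the numbers leaning in its favour: they put C2-C8 ahead, though not by enough on every measure for a firm call. For the ring bond, C6-C8 has made 40% of its change in bond order at the transition state. The small ring is thus less fully built there than the forecaster expected. Across the set, the three forming and breaking bonds have made 56% of their change in bond order on average, and the transition state is central. The former carbonyl of the acid appears as C6-O9 with a bond order of 1.19 at the transition state. Where does the charge sit on the migrating carbon and its new partner? The calculation puts 0.52 e on C2 and -0.40 e on O9.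

Only now do we need energies, and for those a convention: the level is B3LYP-D3/TZVP in the gas phase and the energies are given in electronic energy, unless something else is named; a barrier is counted from the reactant as the data set optimised it on its own. The energies are the RGD1 data set's own, at B3LYP-D3/TZVP; the set assigned the saddle point to this reaction with a trained classifier and reports no path followed from it at a DFT level; bond orders and charges are ours, at B3LYP-D3(BJ)/def2-SVP on the data set's geometries. For the forward step the calculation gives a barrier of 103.1 kcal/mol in electronic energy at B3LYP-D3/TZVP in the gas phase (above the reactant as the data set optimised it on its own). On that height: the blind forecast of 52.0 kcal/mol for the barrier in electronic energy at B3LYP-D3/TZVP in the gas phase (above the reactant as the data set optimised it on its own) lies 51.1 kcal/mol under the calculated value. How do the two sides compare? The calculation gives a reaction energy in electronic energy at B3LYP-D3/TZVP in the gas phase (between the molecules of the two sides, each as the data set optimised it on its own) that comes to 50.9 kcal/mol. For the way back, opening the three-membered ring, it gives a reverse barrier in electronic energy at B3LYP-D3/TZVP in the gas phase (above the product as the data set optimised it on its own) that comes to 52.3 kcal/mol.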